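Two structures, one arrow: `CC[CH:9]=[C:3](C)C.C[C:6](=[O:4])[O:7][OH:2]>>CC[C@@H:9]1[C:3](C)(C)[O:2]1.C[C:6]([OH:4])=[O:7]`.

The forecaster thought of oxygen O2 passing to both alkene carbons in one move. The step drawn here, read from left to right, is an epoxidation of an alkene by a peracid (the Prilezhaev reaction). I read the drawing before anything else. Partner A is `CC[CH:9]=[C:3](C)C`, which bears C3 and C9, and partner B is `C[C:6](=[O:4])[O:7][OH:2]`, which bears H2, O2, O4, C6 and O7. C3 and C9 share the double bond. C3 carries two methyl groups. C9 carries an ethyl group. On the other side, O2 holds H2 and is joined to O7. O7 is joined to C6, and C6 is double-bonded to O4.

Now I list what the arrow demands. C9-O2 forms. C3-O2 forms. O2-O7 breaks. O2-H2 breaks. H2-O4 forms. That makes three bonds formed and two broken. The drawing also shows more. C9-C3 drops to a single bond. O7-C6 rises to a double bond. C6-O4 drops to a single bond. One product, `CC[C@H]1OC1(C)C`, holds a three-membered ring. The other product is `CC(=O)O`. I commit to that inventory and go on.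

Next comes the forecaster's reasoning, and I keep it apart from the numbers. The forecaster reasoned that the alkyl groups would push up the occupied pi orbital of the alkene. It reasoned that the peroxide oxygen would act as an electrophile. The forecaster expected this alkene to react more readily than an unsubstituted one, and it expected a barrier somewhat lower on that account. The forecaster judged that the forming carbon-oxygen bonds would still be long at the saddle point. It thought that C3, as the more substituted carbon, would develop more positive character and would hold O2 a little farther off. The forecaster expected O2-O7 to be substantially stretched by then. The forecaster concluded that the stretched peroxide bond and the long carbon-oxygen bonds would balance, and that the transition state would be central.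

Now the calculation, one question at a time. I settle the shape of the path, then lengths, then height, then progress. The path has a single stage.

I go to the saddle point and start with the bond from O2 to the dimethyl carbon. The optimised structure has a C3-O2 distance of 2.15 Å at the transition state. The forecast of 2.10 Å for C3-O2 turned out 0.05 Å too short, which counts as a hit.

I turn to the other carbon. It carries a C9-O2 distance of 2.11 Å. For scale, the finished ring has a C9-O2 distance of 1.45 Å at the product end of the path and a C3-O2 distance of 1.45 Å.

Next is the peroxide bond. It opens the path with an O2-O7 distance of 1.43 Å at the reactant end of the path. At the saddle point the computed structure has an O2-O7 distance of 1.82 Å at the transition state. The forecast of 1.85 Å for O2-O7 turned out 0.03 Å too long, which counts as a hit.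

Then the hydrogen. H2 opens the path with an O2-H2 distance of 0.99 Å at the reactant end of the path. O2-H2 at the transition state, 1.01 Å, is shorter than H2-O4, 1.65 Å.

The geometry is done, so I ask how high the climb is. What follows is electronic energy at ωB97M-V/def2-TZVP on geometries from B3LYP-D3(BJ)/def2-SVP in the gas phase, with each barrier counted from the complex of the two partners, wherever nothing else is named. I split the climb by partner before I look at its height. The electronic distortion energy of partner A at B3LYP-D3(BJ)/def2-SVP in the gas phase, 1.5 kcal/mol, is smaller than that of partner B, 24.7 kcal/mol. Against that stands an electronic interaction energy of -19.4 kcal/mol between the two distorted partners at the transition state at B3LYP-D3(BJ)/def2-SVP in the gas phase. Then I compare methods on one fixed set of geometries. With the saddle point and the minima on both sides kept as optimised at B3LYP-D3(BJ)/def2-SVP, the barrier in electronic energy above the complex of the two partners in the gas phase comes to 15.4 kcal/mol at B3LYP-D3(BJ)/def2-SVP, 14.1 kcal/mol at B3LYP/6-31G(d), 13.7 kcal/mol at B3LYP-D3(BJ)/def2-TZVP, 23.2 kcal/mol at ωB97X-D/def2-TZVP and 23.6 kcal/mol at ωB97M-V/def2-TZVP. The blind forecast of 14.0 kcal/mol for the barrier in electronic energy above the complex of the two partners at ωB97M-V/def2-TZVP//B3LYP-D3(BJ)/def2-SVP in the gas phase turned out 9.6 kcal/mol too low.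

I look past the saddle point to the far end of the path. The two minima differ by a -60.6 kcal/mol reaction energy in electronic energy between the minima at the two ends of the path at ωB97M-V/def2-TZVP//B3LYP-D3(BJ)/def2-SVP in the gas phase.

One question remains: how far along is the saddle point? Bond orders are Wiberg bond orders in the IAO basis and charges are IAO charges, at B3LYP-D3(BJ)/def2-SVP. I begin with the two bonds of the new ring. The bond order of C9-O2 at the transition state, 0.28, and that of C3-O2, 0.24, are about the same. Next I take the two bonds that must break. The bond order of O2-H2 at the transition state, 0.72, is larger than that of O2-O7, 0.53. I also check the drawn double and single bonds around them. Here I find a C9-C3 bond order of 1.49 at the transition state, an O7-C6 bond order of 1.31 and a C6-O4 bond order of 1.59.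

Now I turn bond orders into progress, bond by bond. C9-O2 has made 30% of its change in bond order, and C3-O2 has made 27% of its change in bond order. O2-O7 has made 45% of its change in bond order. H2-O4 has made 14% of its change in bond order, and O2-H2 has made 8% of its change in bond order. The several forming and breaking bonds have made 25% of their change in bond order on average. The blind forecast that the transition state would be central does not hold: the transition state is early.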